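How far have the two new ring bonds come at the transition state? I start from the drawing: `Clc1ccc([C:6]#[N+:8][S-:1])cc1.NC(=O)[CH:5]=[CH2:9]>>NC(=O)[C@@H:5]1[C:6](c2ccc(Cl)cc2)=[N:8][S:1][CH2:9]1`.

The step drawn here, read from left to right, is a 1,3-dipolar cycloaddition of a nitrile sulfide to an alkene.

Partner A is `[S-:1][N+:8]#[C:6]c1ccc(Cl)cc1`, which bears S1, C6 and N8, and partner B is `[CH2:9]=[CH:5]C(N)=O`, which bears C5 and C9.

I read partner A atom by atom. A chlorophenyl ring carries C6, C6 is triple-bonded to N8, and N8 carries S1. The formal plus sits on N8 and the formal minus on S1. The chlorine stands para to C6. Now partner B: C5 carries the amide group, and C9 is the methylene end of the double bond.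

Which atom joins which? The product settles that. C5 joins C6, and C9 joins S1. The product holds a five-membered ring. Its aryl group and its amide group stand on neighbouring ring atoms. I count two bonds that form, C6-C5 and S1-C9, and none that breaks. C6-N8 is drawn triple on the left and double on the right. C5-C9 drops to a single bond.

Now the saddle point itself. The optimised structure has 2.29 Å for C6-C5 and 2.62 Å for S1-C9 at the transition state. For scale, I set beside these C6-C5 at 1.54 Å at the product end of the path and S1-C9 at 1.85 Å.

Lengths alone leave me short of a measure of progress, and I want one. Bond orders are Wiberg bond orders in the IAO basis and charges are IAO charges, at B3LYP-D3(BJ)/def2-SVP. In the calculation, the new bonds stand at a bond order of 0.27 for C6-C5 at the transition state and a bond order of 0.31 for S1-C9. The old multiple bonds stand at a bond order of 2.13 for C6-N8 and a bond order of 1.60 for C5-C9. C6-C5 has covered 28% of the way to its product bond order, and S1-C9 has covered 31% of the way to its product bond order.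

Which of the two has come further? At the transition state, S1-C9 and C6-C5 are about equally far along. The computed step carries a synchronicity of 0.94 at the transition state. Where does this point lie between the two ends? The transition state is early, and the path has a single stage.

Which partner gives electrons? Partner A has given up 0.06 e of charge at the transition state, and partner B has taken up 0.06 e of charge at the transition state. Do the orbitals single out one direction of flow? The gap from the HOMO of partner A to the LUMO of partner B at B3LYP-D3(BJ)/def2-SVP, 4.7 eV, and the gap from the HOMO of partner B to the LUMO of partner A at B3LYP-D3(BJ)/def2-SVP, 4.8 eV, are about the same.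

Now I turn to energies. What follows is electronic energy with zero-point energy at PBE0-D3(BJ)/def2-TZVP on geometries from B3LYP-D3(BJ)/def2-SVP in the gas phase wherever nothing else is named, with each barrier counted from the complex of the two partners.

What does it cost to bend each partner into shape? The electronic distortion energy of partner B at B3LYP-D3(BJ)/def2-SVP in the gas phase, 6.5 kcal/mol, is smaller than that of partner A, 15.5 kcal/mol. What do the bent partners get from each other? The calculation places between them an electronic interaction energy of -23.6 kcal/mol between the two distorted partners at the transition state at B3LYP-D3(BJ)/def2-SVP in the gas phase.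

How high is the step, then? I arrive at a barrier of 9.4 kcal/mol in electronic energy with zero-point energy above the complex of the two partners at PBE0-D3(BJ)/def2-TZVP//B3LYP-D3(BJ)/def2-SVP in the gas phase.

Where does it end? The path closes with a reaction energy in electronic energy with zero-point energy between the minima at the two ends of the path at PBE0-D3(BJ)/def2-TZVP//B3LYP-D3(BJ)/def2-SVP in the gas phase that comes to -41.4 kcal/mol.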